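A: Start with what the forecaster could and could not see. It had no computed energy, length or bond order. It had the structures, the bonds that change, the level and the medium. The step as drawn is `C[C:8](C)([NH2:7])[C@@H:5](N)[C:3](=O)O>>C[C:8](C)=[CH:5]N.O=[C:3](O)[NH2:7]`.

B: Read the drawing for me. Where do the reacting atoms sit?

A: C8 carries two methyl groups and the amino nitrogen N7. Its neighbour C5 holds another amino group and the carboxyl carbon C3. On the product side N7 stands on C3 in `NC(=O)O`, and C8 and C5 share the double bond of `CC(C)=CN`.

B: Which bonds are involved, then?

A: C3-N7 forms, C5-C3 breaks, C8-N7 breaks, and C8-C5 rises to a double bond. The atoms N7, C8, C5 and C3 make a ring of four atoms at the transition state.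

B: What did the forecaster make of that ring?

A: It reasoned that the ring would force poor overlap between the departing C8-N7 bond and the forming C3-N7 bond. It expected the C5-C3 bond to need stretching in the same motion.

B: Was anything expected to help?

A: The forecaster thought the lone pair on N7 would be a good nucleophile toward C3. It assumed that the two methyl groups on C8 would ease the departure of N7. The amino group on C5 should feed the forming double bond. The forecaster judged that the four-atom geometry would outweigh those aids in setting the barrier. It guessed a figure for the barrier from that balance.

B: And the shape of the saddle point?

A: The forecaster pictured both nitrogen bonds partly made and partly broken to comparable degrees. It expected C3-N7 to stay long because the carbonyl carbon should only be starting to pyramidalize. C8-N7 should be stretched but still present. It guessed a length for each of these two bonds. It concluded that the transition state would be central.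

B: On to the calculation. How high is the barrier?

A: First the convention: what follows is electronic energy at ωB97M-V/def2-TZVP on geometries from B3LYP-D3(BJ)/def2-SVP in the gas phase wherever nothing else is named, with each barrier counted from the minimum at the reactant end of the path. Keeping the structures of the saddle point and of the minima on both sides as B3LYP-D3(BJ)/def2-SVP gave them, the barrier in electronic energy above the minimum at the reactant end of the path in the gas phase is 55.9 kcal/mol at B3LYP-D3(BJ)/def2-SVP, 60.9 kcal/mol at M06-2X/def2-TZVP and 59.7 kcal/mol at ωB97M-V/def2-TZVP. The blind forecast of 58.0 kcal/mol for the barrier in electronic energy above the minimum at the reactant end of the path at ωB97M-V/def2-TZVP//B3LYP-D3(BJ)/def2-SVP in the gas phase lies 1.7 kcal/mol under the calculated value and counts as a hit.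

B: And the energy between the two ends of the step?

A: For the overall step the calculation has a -5.3 kcal/mol reaction energy in electronic energy between the minima at the two ends of the path at ωB97M-V/def2-TZVP//B3LYP-D3(BJ)/def2-SVP in the gas phase.

B: Take the new bond. What length does it have?

A: The optimised structures have C3-N7 measuring 1.36 Å at the product end of the path and C3-N7 measuring 1.51 Å at the transition state. The forecast of 1.85 Å for C3-N7 is 0.34 Å longer than the calculated value.

B: And the nitrogen that departs from C8?

A: The same structures give C8-N7 measuring 1.47 Å at the reactant end of the path and C8-N7 measuring 2.13 Å at the transition state. The forecast of 1.95 Å for C8-N7 is 0.18 Å shorter than the calculated value.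

B: What about the carbon-carbon bond that breaks?

A: That one shows C5-C3 measuring 1.53 Å at the reactant end of the path and C5-C3 measuring 1.80 Å at the transition state. For what comes next, bond orders are Wiberg bond orders in the IAO basis and charges are IAO charges, at B3LYP-D3(BJ)/def2-SVP.

B: So what does the bonding look like at the saddle point?

A: The transition state carries a C3-N7 bond order of 0.85 at the transition state and a C8-N7 bond order of 0.32. Beside them stand a C5-C3 bond order of 0.58 and a C8-C5 bond order of 1.18.

B: And as a share of the whole change?

A: C3-N7 has covered 71% of the way to its product bond order, and C8-N7 has covered 68% of the way to its product bond order. Then C5-C3 has covered 38% of the way to its product bond order.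

B: How do the two nitrogen bonds each compare with the carbon-carbon bond?

A: At the transition state, C3-N7 is further along than C5-C3, and at the transition state, C8-N7 is further along than C5-C3.

B: And the sequence along the path?

A: The path runs in one stage, and along the path C3-N7 changes before C5-C3. Along the path C3-N7 changes before C8-N7.

B: Where does that leave the saddle point as a whole?

A: The three forming and breaking bonds have made 59% of their change in bond order on average at the transition state. The blind forecast that the transition state would be central holds: the saddle point is central.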